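Let's put the step on the board: `O=[C:7]1[CH:5]=[C:2](C(F)(F)F)[C@@H:6]1c1cccnc1>>O=[C:7]=[CH:5]/[C:2](C(F)(F)F)=[CH:6]\c1cccnc1`.

The forecaster reasoned that this four-membered ring would open on heating to a conjugated chain. The step drawn here, read from left to right, is an electrocyclic ring opening of a cyclobutenone to a vinylketene.

Let's read the left side together. C7 carries the carbonyl oxygen and is bonded to C5 and C6; C5 is doubly bonded to C2, C2 carries the trifluoromethyl group and is bonded to C6, and C6 carries the pyridyl ring, so these four atoms close a ring. On the right side that ring is gone. C7-C6 breaks, C7-C5 rises to a double bond, C2-C6 rises to a double bond, and C5-C2 drops to a single bond.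

Now we stay with the forecaster a little and ask what it pictured for the climb. The pyridyl ring on C6 should share in the pi character developing at that carbon, and it should lower the barrier somewhat against an unsubstituted ring. The forecaster judged the trifluoromethyl group on C2 to stay outside the pi system. The forecaster expected conjugation to favour the open product as well. The forecaster pictured C7-C6 at the saddle point as stretched but still interacting. Bond breaking and pi reorganization were expected to be synchronous. The forecaster reasoned that the bond should stand about midway between bonded and broken at that point, and that a limited driving force should put the transition state centrally on the path.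

Now we turn to the calculation. Let's agree on the terms for the energies: barriers are counted from the minimum at the reactant end of the path; unless something else is named they are given in free energy (harmonic, 1 atm), in the gas phase, at ωB97M-V/def2-TZVP//B3LYP-D3(BJ)/def2-SVP. The climb comes out as a barrier of 27.0 kcal/mol in free energy (harmonic, 1 atm) above the minimum at the reactant end of the path at ωB97M-V/def2-TZVP//B3LYP-D3(BJ)/def2-SVP in the gas phase. The blind forecast of 27.0 kcal/mol for the barrier in free energy (harmonic, 1 atm) above the minimum at the reactant end of the path at ωB97M-V/def2-TZVP//B3LYP-D3(BJ)/def2-SVP in the gas phase was exactly right, which counts as a hit. The step as a whole carries a reaction energy of -6.4 kcal/mol in free energy (harmonic, 1 atm) between the minima at the two ends of the path at ωB97M-V/def2-TZVP//B3LYP-D3(BJ)/def2-SVP in the gas phase.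

Let's draw the path itself. The path runs in one stage, and the saddle point on it carries a single imaginary frequency of 570i cm-1.

We go next to the bond that breaks. The optimised structures have C7-C6 at 1.59 Å at the reactant end of the path and C7-C6 at 2.13 Å at the transition state. The forecast of 2.08 Å for C7-C6 was 0.05 Å too short, which counts as a hit.

For the bonding at the saddle point, charges are IAO charges and bond orders are Wiberg bond orders in the IAO basis, at B3LYP-D3(BJ)/def2-SVP. We start with the two atoms of the breaking bond. The calculation sets 0.39 e on C7 at the reactant end of the path next to 0.42 e on C7 at the transition state. At the other end of that bond we write -0.16 e on C6 at the reactant end of the path next to -0.22 e on C6 at the transition state.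

Now we put the bond orders on the board. The saddle point has a C7-C6 bond order of 0.39. Along the carbon chain we read a C7-C5 bond order of 1.29, a C2-C6 bond order of 1.26 and a C5-C2 bond order of 1.45. C7-C6 has made 58% of its change in bond order. The blind forecast that the transition state would be central holds: the transition state is central.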